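What sits on the reacting atoms? The reaction as drawn is `c1cc(C(=O)N[C@@H](CCCN/C(C/C=C/C)=N/[H])C(O)=O)ccc1-[c:6]1[n:5][n:11][c:7]([n:1][n:2]1)C.C1[CH:9]=[CH:10]C1>>N(/C(C/C=C/C)=N/[H])CCC[C@H](NC(c1ccc(cc1)[C@@:6]12[N:5]=[N:11][C@:7]([C@H:9]3CC[C@@H:10]23)([N:1]=[N:2]1)C)=O)C(=O)O`. In the substrate, C6 and C7 lie opposite each other in a six-membered ring whose other four atoms are the nitrogens N2, N1, N11 and N5. C6 carries a benzene ring, and that ring bears an amide para to C6. The chain with the amidine and the acid lies beyond the amide. C7 carries a methyl group. In the cyclobutene, C9 and C10 are the two doubly bonded carbons of a four-membered ring, and each bears one hydrogen.

Which bonds change? C6-C10 and C7-C9 form, so the two molecules join across the ring. C10-C9 becomes single. In the product, N2-N1 and N11-N5 are double bonds, and C6-N2, C6-N5, N1-C7 and C7-N11 are single bonds. Read left to right, the step is a cycloaddition of an alkene to a tetrazine, as far as the bicycle that still holds nitrogen.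

What might one expect from these structures? The forecaster reasoned that the empty orbital of the ring should have large lobes on C6 and C7. It expected that orbital to interact readily with the filled orbital of the alkene. The forecaster thought cyclobutene would be a better partner than an open alkene. It thought cyclobutene would be much less activated than a cyclopropene. It expected the methyl group to deactivate the ring mildly. The forecaster judged that the aryl group with its para amide would have only a small effect. The forecaster reasoned that attack at C7 would push electron density toward C6. It thought the aryl group could help accept that density there. It reasoned that bonding at C6 would cost conjugation between the aryl group and the ring. It expected C7-C9 to be the shorter of the two forming bonds at the saddle point. It guessed a value for the barrier and for each forming bond. A neural network potential named OrbMol v2 supplied the structures and energies. The potential mimics ωB97M-V/def2-TZVPD. A small network taught on related steps at the potential's target DFT level corrected both geometries and energies.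

How far apart are the reacting atoms at the transition state? As to the two forming bonds, C7-C9 at the saddle point, 2.12 Å, is shorter than C6-C10, 2.17 Å. The blind forecast of 2.26 Å for C6-C10 in the transition structure proved 0.09 Å too long. The forecast of 2.18 Å for C7-C9 ended up 0.06 Å too long.

How far has each bond changed in that picture? Here Wiberg bond orders and charges come from GFN2-xTB. The forming bonds show a bond order of 0.28 for C6-C10 at the saddle and a bond order of 0.31 for C7-C9. The alkene bond of the cyclobutene stands at a bond order of 1.52 for C10-C9. Around C6 the ring has a bond order of 1.24 for C6-N2 and a bond order of 1.23 for C6-N5. Around C7 it has a bond order of 1.23 for N1-C7 and a bond order of 1.23 for C7-N11. The two nitrogen-nitrogen bonds of the ring show a bond order of 1.54 for N2-N1 and a bond order of 1.54 for N11-N5.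

Which partner gives electrons? The cyclobutene has given up electron density at the saddle point, and the substrate has taken up electron density at the transition state.

How high is the step? For what comes now, gas-phase electronic energy is meant, counted from the separate molecules. The calculation puts the climb at an activation barrier of 8.4 kcal/mol. The blind forecast of 13.0 kcal/mol for the barrier was 4.6 kcal/mol too high. One initial conformer stands behind the barrier.

And the balance of the whole step? The two sides are separated by a -29.8 kcal/mol reaction energy, between the isolated, relaxed molecules of the two sides.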